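How high is the barrier for this ring closure, and how much does that number depend on the level of theory?

Start with the drawing, before any energy: `COC[C:1]#[N+:6][CH-:3][C:7](C#N)=[CH2:4]>>COC[C:1]1=[N:6][CH:3]=[C:7](C#N)[CH2:4]1`. C1 carries a methoxymethyl group and is drawn with a triple bond to N6, which bears a formal positive charge. N6 is joined to C3, which carries one hydrogen and a formal negative charge. C3 is joined to C7, and C7 carries a cyano group. C4 is a methylene end, drawn with a double bond to C7. The atoms C1, N6, C3, C7 and C4 thus make an open chain, so joining its two ends closes a ring.

In the product, the new bond C1-C4 forms. C7-C4 drops to a single bond, and C3-C7 rises to a double bond. C1-N6 is drawn double there. The product has a five-membered ring.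

The step drawn here, read from left to right, is a 1,5-electrocyclisation of a C-vinyl nitrile ylide.

Two questions are open. How high is the barrier on the way to that ring? And how far does its value shift from one level to another on the same structures? The saddle point and the minima on both sides were optimised at B3LYP-D3(BJ)/def2-SVP, and each of the other levels is a single point on those geometries. For the energies, the level is B3LYP-D3(BJ)/def2-SVP in the gas phase, the energies are given in electronic energy and a barrier is counted from the minimum at the reactant end of the path, unless something else is named.

Take the shifts one level at a time. To begin with, going from B3LYP-D3(BJ)/def2-SVP to B3LYP/6-31G(d)//B3LYP-D3(BJ)/def2-SVP, in electronic energy in the gas phase, moves the barrier, counted from the minimum at the reactant end of the path, by 0.5 kcal/mol: the two values count as about the same. Turning to a second level, going from B3LYP-D3(BJ)/def2-SVP to PBE0-D3(BJ)/def2-SVP//B3LYP-D3(BJ)/def2-SVP, in electronic energy in the gas phase, moves the barrier, counted from the minimum at the reactant end of the path, by 0.6 kcal/mol: the two values count as about the same. With the third, going from B3LYP-D3(BJ)/def2-SVP to M06-2X/def2-TZVP//B3LYP-D3(BJ)/def2-SVP, in electronic energy in the gas phase, moves the barrier, counted from the minimum at the reactant end of the path, by 0.8 kcal/mol: the two values count as about the same.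

Now for the barriers themselves, beginning at the geometry's own level and then taking the others in the same order. Closing the ring costs an 11.8 kcal/mol barrier above the minimum at the reactant end of the path, in electronic energy at B3LYP-D3(BJ)/def2-SVP in the gas phase. The first single point gives a 12.3 kcal/mol barrier above the minimum at the reactant end of the path, in electronic energy at B3LYP/6-31G(d)//B3LYP-D3(BJ)/def2-SVP in the gas phase. Next comes an 11.2 kcal/mol barrier above the minimum at the reactant end of the path, in electronic energy at PBE0-D3(BJ)/def2-SVP//B3LYP-D3(BJ)/def2-SVP in the gas phase. The third single point gives a 12.6 kcal/mol barrier above the minimum at the reactant end of the path, in electronic energy at M06-2X/def2-TZVP//B3LYP-D3(BJ)/def2-SVP in the gas phase.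

What about the two ends of the path, the open chain and the ring? The calculation has a reaction energy that comes to -43.5 kcal/mol between the minima at the two ends of the path, in electronic energy at B3LYP-D3(BJ)/def2-SVP in the gas phase. The first single point yields a reaction energy that comes to -44.9 kcal/mol between the minima at the two ends of the path, in electronic energy at B3LYP/6-31G(d)//B3LYP-D3(BJ)/def2-SVP in the gas phase. Next stands a reaction energy that comes to -50.2 kcal/mol between the minima at the two ends of the path, in electronic energy at PBE0-D3(BJ)/def2-SVP//B3LYP-D3(BJ)/def2-SVP in the gas phase. The third single point yields a reaction energy that comes to -48.0 kcal/mol between the minima at the two ends of the path, in electronic energy at M06-2X/def2-TZVP//B3LYP-D3(BJ)/def2-SVP in the gas phase.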